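In the reaction as drawn, `CO[C:3](=O)[C@:6]1(C)[CH:2]=[CH:1][CH:9]=[C:7]1C(F)F>>CO[C:3](=O)[C@H:2]1[C:6](C)=[C:7](C(F)F)[CH:9]=[CH:1]1`, the reactant is a five-membered carbon ring in which one ring atom, C6, carries no hydrogen: it bears a methyl group and the ester group, attached through the carbonyl carbon C3. C6 is a stereocentre, and its two ring neighbours are C2 and C7. C7 bears a difluoromethyl group and is joined to C9 by a double bond. C2 bears one hydrogen and is joined to C1 by a double bond. C1 and C9 each bear one hydrogen, and the single bond between them completes the ring. The step drawn here, read from left to right, is a [1,5]-sigmatropic shift of an acyl group around a cyclopentadiene ring.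

The ester group stays whole, and C3 is the atom that changes its partner in the ring. The C3-C6 bond breaks, and a new bond, C3-C2, forms. C3 thereby passes between two ring carbons that are directly bonded to each other. The remaining changes lie within the ring. C2-C1 drops to a single bond, and C9-C7 drops to a single bond. C6-C7 rises to a double bond, and C1-C9 rises to a double bond. The five ring atoms stay joined in the same sequence throughout, and the methyl and difluoromethyl groups stay on C6 and C7. New in the product is the diene C6-C7 and C1-C9 pattern around C2, now the stereocentre of the ring, which bears the ester group and its one hydrogen.

Counted from the reactant at its lowest located minimum: electronic energies, gas phase, geometries from B3LYP-D3(BJ)/def2-SVP throughout. At B3LYP-D3(BJ)/def2-SVP this step's barrier is 29.6 kcal/mol, at ωB97M-V/def2-TZVP 30.7 kcal/mol: a move by +1.1 kcal/mol. The class's own record, 136 steps computed alike: a median move of +2.2 kcal/mol, eight of ten from 0.0 kcal/mol to +3.3 kcal/mol: this step lies inside that span. The barrier at B3LYP-D3(BJ)/def2-SVP with the class's median added came within 2.2 kcal/mol of the barrier at ωB97M-V/def2-TZVP in eight of ten or more of these steps: allow for as much on a next step of the class. For this step the sum is 31.8 kcal/mol and the barrier at ωB97M-V/def2-TZVP 30.7 kcal/mol: 1.1 kcal/mol apart, within the allowance; with nothing added the two barriers lie 1.1 kcal/mol apart; this step is itself among the 136 steps counted.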